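How high is the barrier of this step, and how close can someone come from the structures alone?

Start with what the forecaster could see, and what not. It saw the structures and the bonds that change, and it saw no number of the calculation. The step as drawn runs `Cc1ccc([C@@H:8]([CH2:4][CH:9]=[CH2:3])[CH:7]=[CH2:5])cc1>>Cc1ccc(/[CH:8]=[CH:7]/[CH2:5][CH2:3][CH:9]=[CH2:4])cc1`. The step drawn here, read from left to right, is a Cope rearrangement.

Read the labels with care. C8 carries an aryl ring with a methyl group at its para position, and C8 is bonded to C4 and C7. C4-C8 breaks and C3-C5 forms in the same step. C9-C4 and C8-C7 rise to double bonds, and C3-C9 and C7-C5 drop to single bonds. In the product the aryl ring stands on C8-C7, and that double bond is drawn trans.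

The forecaster reasoned that the ends of the two allyl halves would carry partial radical character at the transition state. It reasoned that the aryl ring on C8 should delocalize that character and stabilize the transition state. The forecaster expected C4-C8 to stretch on that account, and it expected C3-C5 to stay nearer an ordinary value. C3-C5 should then be the shorter of the two partial bonds. The forecaster thought the para methyl group too remote to change this. The forecaster reasoned that the aryl group at the breaking bond should lower the barrier of the same step without that ring, and that the conjugated product should add a small pull. It expected a central transition state.

Now the calculation. Unless the sentence names something else, read every energy as free energy (low modes after Grimme, 1 atm) at ωB97M-V/def2-TZVP on geometries from B3LYP-D3(BJ)/def2-SVP in the gas phase and every barrier as measured from the minimum at the reactant end of the path. The climb comes out as a barrier of 35.6 kcal/mol in free energy (low modes after Grimme, 1 atm) above the minimum at the reactant end of the path at ωB97M-V/def2-TZVP//B3LYP-D3(BJ)/def2-SVP in the gas phase. The blind forecast of 31.0 kcal/mol for the barrier in free energy (low modes after Grimme, 1 atm) above the minimum at the reactant end of the path at ωB97M-V/def2-TZVP//B3LYP-D3(BJ)/def2-SVP in the gas phase was 4.6 kcal/mol too low. The step as a whole comes to a -3.7 kcal/mol reaction energy in free energy (low modes after Grimme, 1 atm) between the minima at the two ends of the path at ωB97M-V/def2-TZVP//B3LYP-D3(BJ)/def2-SVP in the gas phase.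

Turn to the geometry. For the new bond, the optimised structures have C3-C5 measuring 1.55 Å at the product end of the path and C3-C5 measuring 2.20 Å at the transition state. The forecast of 2.02 Å for C3-C5 was 0.18 Å too short. The bond that breaks shows C4-C8 measuring 1.55 Å at the reactant end of the path and C4-C8 measuring 2.12 Å at the transition state. The forecast of 2.15 Å for C4-C8 was 0.03 Å too long, which counts as a hit. C4-C8 at the transition state, 2.12 Å, is shorter than C3-C5, 2.20 Å. The forecast that C3-C5 would be the shorter of the two does not hold.

The saddle point carries a single imaginary frequency of 478i cm-1. C3-C5 makes up 56% of the stretching of the two forming and breaking bonds in the imaginary mode, and C4-C8 makes up 44% of the stretching of the two forming and breaking bonds in the imaginary mode. The path has a single stage.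

One question remains, the look of the transition state, and for it charges are IAO charges and bond orders are Wiberg bond orders in the IAO basis, at B3LYP-D3(BJ)/def2-SVP. The two bonds in question stand as C3-C5 with a bond order of 0.39 at the transition state and C4-C8 with a bond order of 0.44. The chain through C9 has C9-C4 with a bond order of 1.42 and C3-C9 with a bond order of 1.49. The chain through C7 has C8-C7 with a bond order of 1.36 and C7-C5 with a bond order of 1.52. C3-C5 has made 39% of its change in bond order, and C4-C8 has made 54% of its change in bond order. On average the two forming and breaking bonds stand at 47% of their change in bond order. The blind forecast that the transition state would be central holds: the transition state is central.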